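Two bonds have to be made in `c1cc([C:4]([CH:7]=[C:9]=[O:10])=[O:1])ccn1.[CH:5]#[CH:2]>>c1cc(-[c:4]2[cH:7][c:9](=[O:10])[cH:2][cH:5][o:1]2)ccn1`: O1-C5 and C9-C2. As drawn, from left to right, this step is a [4+2] cycloaddition of an alpha-oxoketene with an alkyne to a 4H-pyran-4-one. Two molecules stand on the left of the arrow. One is `[O:10]=[C:9]=[CH:7][C:4](=[O:1])c1ccncc1`, in which a pyridine ring carries a carbonyl group at the ring carbon opposite its nitrogen; the carbonyl carbon is C4 and its oxygen is O1. The ketene unit of this molecule spans C7, C9 and O10. O1, C4, C7 and C9 make up an open chain of four atoms, with O1 and C9 at its two ends. The other molecule is `[CH:5]#[CH:2]`, acetylene, whose carbons C5 and C2 are joined by a triple bond. One molecule stands on the right of the arrow, `[O:10]=[c:9]1[cH:2][cH:5][o:1][c:4](-c2ccncc2)[cH:7]1`, and it holds a new six-membered ring with one oxygen atom in it. The new bonds O1-C5 and C9-C2 close that ring by linking the two ends of the chain to the two carbons of acetylene. O1-C4 drops to a single bond, C4-C7 rises to a double bond, and C7-C9 drops to a single bond. C5-C2 goes from a triple bond to a double bond. At the reacting atoms, C4 bears the pyridine ring, and C7, C5 and C2 bear one hydrogen each. A reaction energy here is the product side's energy less the reactant side's, taken between the separate, relaxed molecules of the two sides; geometries, harmonic frequencies and energies are all computed at B3LYP-D3(BJ)/def2-SVP in the gas phase; throughout this class two molecules become one; each species counts as an ideal gas at 1 atm, 298.15 K. This step's reaction energy is -64.9 kcal/mol in electronic energy and -47.4 kcal/mol in free energy: a correction of +17.5 kcal/mol. +13.1 kcal/mol is the entropy term by itself: two freely moving molecules have become one, which trades translation and rotation for vibration; zero-point energy and thermal enthalpy make up the other +4.4 kcal/mol of the correction. Whatever the class, over 22,021 computed steps in which two molecules become one, the largest with 28 non-hydrogen atoms, the middle one of the corrections is +18.1 kcal/mol; four in five stay between +16.1 kcal/mol and +19.7 kcal/mol; where no class is known, add 18.1 kcal/mol to the electronic reaction energy and keep a margin of 2.0 kcal/mol. The margin is too narrow for some kinds of joining, though, whose correction is only about 15 kcal/mol. The 277 steps counted for this class have their median correction at +18.8 kcal/mol, and four in five of the corrections lie between +17.5 kcal/mol and +20.1 kcal/mol; the step told here stands at the lower end of that range. The finer rule puts the reaction energy in free energy of a further step of the class at its electronic reaction energy plus 18.8 kcal/mol, margin 1.3 kcal/mol (how far that range reaches from its median); it is the correction's spread that the margin measures: how accurate the reaction energy is at this level is another matter. This step by the coarser rule: -46.8 kcal/mol, against -47.4 kcal/mol from the calculation, a gap of 0.6 kcal/mol, inside that rule's margin of 2.0 kcal/mol. The class's rule on this step: -64.9 kcal/mol plus 18.8 kcal/mol gives -46.1 kcal/mol, 1.3 kcal/mol from the computed -47.4 kcal/mol, inside the class's margin of 1.3 kcal/mol; on this step the rule by the count of molecules is the closer of the two. On the same geometries the more reliable ωB97M-V/def2-TZVP gives this step an electronic reaction energy of -57.5 kcal/mol.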